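The forecaster had the two drawn structures, the list of bonds that change, and the method to be used. It had no geometry, no energy and no number from the calculation. What it saw can be laid out quickly: partner A is `[H]/[N:3]=[O+:4]/[CH2-:8]`, which bears N3, O4 and C8, and partner B is `[H]/N=[CH:9]/C`, which bears H9 and C9. The whole step is `[H]/[N:3]=[O+:4]/[CH2-:8].[H]/N=[CH:9]/C>>[H]/N=[C:9](/C)[CH2:8][O:4][NH2:3]`. In partner A, a nitrogen carrying one hydrogen is drawn double-bonded to a positively charged oxygen, and that oxygen carries a negatively charged methylene carbon. In partner B, the imine carbon bears a methyl group and one hydrogen. A new bond C8-C9 forms, the bond C9-H9 breaks, and a new bond N3-H9 forms. The atoms C8, C9, H9, N3 and O4 make up a ring of five atoms at the transition state.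

From these drawings the forecaster reasoned toward a barrier. It thought that moving a hydrogen from the imine carbon to nitrogen would be the costly part, since it judged that carbon-hydrogen bond to be strong and not acidic. It also expected the five-membered arrangement to be uncomfortable. The forecaster concluded that the barrier should remain considerable despite the high energy it assigned to partner A.

On the look of the transition state the forecaster argued in two directions. It expected the step to release much energy, which should push the saddle point toward the reactant side. It also thought that the carbon-carbon bond would have to be substantially made so that the hydrogen could move. Weighing both, the forecaster guessed a saddle point in the middle of the path. For the hydrogen itself, it expected the bond to carbon to be stretched noticeably but still present. It expected the bond to nitrogen to be partly made, and the forecaster pictured that forming distance as a little longer than the breaking one.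

Now to the geometry that the calculation gives, starting with the hydrogen that changes places. The bond to carbon begins with a C9-H9 distance of 1.11 Å at the reactant end of the path, and the saddle point shows a C9-H9 distance of 1.25 Å at the transition state. On this length, the forecast of 1.32 Å for C9-H9 is 0.07 Å longer than the calculated value and counts as a hit. On the other side of the same hydrogen, the calculation finds an N3-H9 distance of 1.51 Å, set against an N3-H9 distance of 1.03 Å at the product end of the path. On this length, the blind forecast of 1.38 Å for N3-H9 at the transition state is 0.13 Å shorter than the calculated value and counts as a hit. The carbon-carbon contact closes the five-membered ring: the calculation gives a C8-C9 distance of 2.17 Å and a C8-C9 distance of 1.53 Å at the product end of the path.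

Distances alone do not say how much of each bond has been made, and bond orders are the practical measure for that; charges are IAO charges and bond orders are Wiberg bond orders in the IAO basis, at B3LYP-D3(BJ)/def2-SVP. Counted this way, C8-C9 has made 36% of its change in bond order at the transition state. For the two bonds to hydrogen, N3-H9 has made 35% of its change in bond order, and C9-H9 has made 35% of its change in bond order. As an overall figure, the three forming and breaking bonds have made 35% of their change in bond order on average. On where the saddle point lies along the path, the blind forecast that the transition state would be central does not hold: the saddle point is early.

That leaves the height of the climb. A word on conventions comes before any energy: energies are given in electronic energy at M06-2X/def2-TZVP//B3LYP-D3(BJ)/def2-SVP in the gas phase, unless something else is named, and a barrier is counted from the separated molecules. The cost can be split into what it takes to bend each molecule and what they get back from each other: the 14.2 kcal/mol of electronic energy to distort partner A, the 12.2 kcal/mol of electronic energy to distort partner B and the electronic interaction energy of -17.9 kcal/mol between them add up to the barrier of 8.5 kcal/mol in electronic energy above the separated molecules at B3LYP-D3(BJ)/def2-SVP in the gas phase. For the climb itself, the calculation gives a barrier of 12.1 kcal/mol in electronic energy above the separated molecules at M06-2X/def2-TZVP//B3LYP-D3(BJ)/def2-SVP in the gas phase. On the barrier, the blind forecast of 27.0 kcal/mol for the barrier in electronic energy above the separated molecules at M06-2X/def2-TZVP//B3LYP-D3(BJ)/def2-SVP in the gas phase lies 14.9 kcal/mol over the calculated value.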